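`CCOC1=[CH:9][C@@H:7]2[N:4]=[N:1][C@@:5]1(C)[N:2]=[N:8]2>>CCOc1[c:5](C)[n:1][n:4][cH:7][cH:9]1.[N:8]#[N:2]`

`CC1=[CH:9][C@@H:7]2[N:4]=[N:1][C@@:5]1(C)[N:2]=[N:8]2>>Cc1[c:5](C)[n:1][n:4][cH:7][cH:9]1.[N:8]#[N:2]`

Taken from left to right as drawn, the one reaction is a retro-Diels-Alder loss of dinitrogen from the bicyclic adduct of an azine and an alkyne and so is the other.

Same in the ethoxy member and the methyl member: the left-hand side is one bicyclic molecule with bridgehead carbons C5, which carries a methyl group, and C7. Three bridges tie them: N1 and N4, N2 and N8, and a two-carbon bridge ending at C9. The right-hand side is two molecules: a six-membered ring holding C5, N1, N4, C7, C9 and one unlabelled carbon, plus dinitrogen made of N2 and N8.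

Two bonds are gone on the right: C5-N2 and N8-C7. No pair of atoms is newly joined. N2-N8, double on the left, is the triple bond of dinitrogen on the right. Inside the six-membered ring, C5-N1, C7-N4 and C7-C9 gain double-bond character, and N4-N1 gives up double-bond character.

The one changed group sits on the unlabelled carbon, the bridge carbon bonded to C5 and C9: ethoxy in the ethoxy member, methyl in the methyl member. On the left it stands next to C5, one of the atoms losing a bond, and its carbon is double-bonded to C9. On the right that carbon is the ring atom between C5 and C9, and the group is still on it.

The structures of reactants and products were optimised once, in the gas phase, and both media use them; right-hand side less left-hand side, taken between the separate, relaxed molecules of the two sides: that is either member's reaction energy; lower means further towards the negative; at 1.0 kcal/mol or less apart, two reaction energies are too close to call; neither the kind of energy nor the level changes: each number is an electronic reaction energy at B3LYP-D3(BJ)/def2-SVP.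

For the reaction energy in the gas phase the calculation returns -62.1 kcal/mol for the ethoxy member and -59.7 kcal/mol for the methyl member: a difference of 2.4 kcal/mol, and the ethoxy member lies lower.

In a conductor-like polarizable continuum model of acetonitrile the reaction energy of the ethoxy member is -64.4 kcal/mol and that of the methyl member -61.6 kcal/mol; the difference comes to 2.8 kcal/mol, and the lower value belongs to the ethoxy member.

Run the methyl member's reaction forwards and the ethoxy member's backwards, on paper: the energy of that exchange is the methyl member's reaction energy less the ethoxy member's.

The step from the gas phase to the conductor-like model of acetonitrile changes the reaction energy of the ethoxy member by -2.3 kcal/mol and that of the methyl member by -1.9 kcal/mol; with its sign, the difference is +2.4 kcal/mol before and +2.8 kcal/mol after the change, 0.4 kcal/mol apart.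

In this class, where 48 pairs of 35 reactions are counted, signs aside, the median is 1.8 kcal/mol for a reaction energy's shift and 0.2 kcal/mol for a difference's change, and 0.5 kcal/mol bounds the change in eight pairs out of ten; ranking is possible in the gas phase for 26 pairs: in the conductor-like model of acetonitrile the ranking comes out the same in 25, opposite in none, too close to call in 1; this pair was itself counted.

For a pair of the class that was not counted, the difference in the gas phase serves as the estimate in the conductor-like model of acetonitrile, to within 0.5 kcal/mol eight times out of ten; of the 26 ranked pairs the ranking survives in 25; one reaction energy alone shifts by 1.8 kcal/mol in the median, at least double the 0.2 kcal/mol of a difference; the counts compare one setting with the other and give no verdict on the continuum model.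

For this pair the rule is off by 0.4 kcal/mol, a miss within the 0.5 kcal/mol that covers eight pairs in ten; in the gas phase as in the conductor-like model of acetonitrile, the lower reaction energy belongs to the ethoxy member.

How often such an estimate holds was counted on some computed cases of the class; for further cases it may hold less often.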